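`O=[C:9]=[CH:6]Br.C1C[CH:2]=[CH:5]1`

Student: How high is the barrier for this ring closure, and what does each level of theory make of it?

Tutor: Begin with the bonds. C6-C2 forms and C9-C5 forms; these are the two new bonds of the step. C6-C9 drops to a single bond, and C5-C2 drops to a single bond as well. You can read all of this from the labelled reaction, `O=[C:9]=[CH:6]Br.C1C[CH:2]=[CH:5]1>>O=[C:9]1[C@H:6](Br)[C@@H:2]2CC[C@H:5]12`.

Now look at the two molecules. In `O=[C:9]=[CH:6]Br`, C9 carries the oxygen and is doubly bonded to C6, which bears the bromine and one hydrogen. In `C1C[CH:2]=[CH:5]1`, C2 and C5 are the two doubly bonded carbons of a four-membered ring. In the product `O=[C:9]1[C@H:6](Br)[C@@H:2]2CC[C@H:5]12`, C9, C6, C2 and C5 make up a second four-membered ring, which shares C2 and C5 with the ring that was already there. The carbon-oxygen double bond stays on C9 and the bromine stays on C6.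

Before any energy, a word on the conventions: the level is B3LYP-D3(BJ)/def2-SVP in the gas phase and the energies are given in electronic energy, unless something else is named; a barrier is counted from the separated molecules. The saddle point and the minima on both sides were optimised at that level, and every other level is a single point on those structures.

What is open, then? How high does the saddle point stand above the two separate molecules at the geometry's own level? What do the other four levels give for the same climb? How much energy does the ring closure set free? And by how much does each level differ from the geometry's own?

The barriers come first: on the geometries optimised at B3LYP-D3(BJ)/def2-SVP, the saddle point's and those of the minima on both sides, the barrier in electronic energy above the separated molecules in the gas phase comes to 21.7 kcal/mol at B3LYP-D3(BJ)/def2-SVP, 25.6 kcal/mol at M06-2X/6-31G(d), 28.0 kcal/mol at M06-2X/def2-TZVP, 20.9 kcal/mol at PBE0-D3(BJ)/def2-TZVP and 28.2 kcal/mol at ωB97X-D/def2-TZVP.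

Next the reaction energies. The geometry's own level yields a reaction energy in electronic energy between the separate, relaxed molecules of the two sides at B3LYP-D3(BJ)/def2-SVP in the gas phase that comes to -38.6 kcal/mol. The single points give a reaction energy in electronic energy between the separate, relaxed molecules of the two sides at M06-2X/6-31G(d)//B3LYP-D3(BJ)/def2-SVP in the gas phase that comes to -42.6 kcal/mol and a reaction energy in electronic energy between the separate, relaxed molecules of the two sides at M06-2X/def2-TZVP//B3LYP-D3(BJ)/def2-SVP in the gas phase that comes to -35.6 kcal/mol. The remaining two levels give a reaction energy in electronic energy between the separate, relaxed molecules of the two sides at PBE0-D3(BJ)/def2-TZVP//B3LYP-D3(BJ)/def2-SVP in the gas phase that comes to -41.7 kcal/mol and a reaction energy in electronic energy between the separate, relaxed molecules of the two sides at ωB97X-D/def2-TZVP//B3LYP-D3(BJ)/def2-SVP in the gas phase that comes to -38.0 kcal/mol.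

Now the shifts in the barrier, level by level in the same order. Set against B3LYP-D3(BJ)/def2-SVP, M06-2X/6-31G(d)//B3LYP-D3(BJ)/def2-SVP raises the barrier, counted from the separated molecules, by 3.9 kcal/mol, both in electronic energy in the gas phase. Set against B3LYP-D3(BJ)/def2-SVP, M06-2X/def2-TZVP//B3LYP-D3(BJ)/def2-SVP raises the barrier, counted from the separated molecules, by 6.3 kcal/mol, both in electronic energy in the gas phase. Set against B3LYP-D3(BJ)/def2-SVP, PBE0-D3(BJ)/def2-TZVP//B3LYP-D3(BJ)/def2-SVP moves the barrier, counted from the separated molecules, by 0.8 kcal/mol, which counts as about the same, both in electronic energy in the gas phase. Set against B3LYP-D3(BJ)/def2-SVP, ωB97X-D/def2-TZVP//B3LYP-D3(BJ)/def2-SVP raises the barrier, counted from the separated molecules, by 6.4 kcal/mol, both in electronic energy in the gas phase.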